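Study notes, one step, structures in front of me. First look, structures alone: `CCCc1ccccc1[C:4]1=[CH:8][C:3](=[O:2])[C:5](=[O:10])[O:9]1>>CCCc1ccccc1[C:4]([CH:8]=[C:3]=[O:2])=[O:9].[C-:5]#[O+:10]`. The forecaster pictured C5 leaving the ring with O10 still on it. As drawn, from left to right, this step is a loss of carbon monoxide from a furan-2,3-dione to an alpha-oxoketene.

Reading the drawing slowly: the ring has five atoms, C4, C8, C3, C5 and O9. C5 carries O10 and is joined to O9 and to C3. C3 carries O2, C8 carries the one ring hydrogen, and C4 carries the aryl group with its ortho propyl chain. Two bonds break, O9-C5 and C5-C3, and both of them end at C5. On the product side O9-C4 rises to a double bond, C3-C8 rises to a double bond, C5-O10 rises to a triple bond, and C8-C4 drops to a single bond. In the product, C3 is the middle carbon of the ketene and O9 is the ketone oxygen on C4. That much is plain from the drawing.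

Now what the forecaster made of it. The forecaster reasoned that the two adjacent carbonyls and the enol ether in the ring would supply the driving force. It thought that the lone pair on O9 would already push electron density toward C4 and C8. The forecaster judged the aryl group on C4 a spectator that would stabilise the emerging aryl ketone. The forecaster judged C5-C3 to be the weaker of the two breaking bonds. Breaking it should turn C3 from a ketone carbon into a cumulene carbon. The forecaster assumed that O9 would keep a hold on the leaving carbon through residual ester-like conjugation. O9-C5 should therefore be stretched less than C5-C3 at the transition state. The forecaster concluded that the transition state would be central. The forecaster guessed a barrier from this reasoning, and it guessed a length for each of the breaking bonds.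

Over to the calculation. The level is PBE0-D3(BJ)/def2-SVP//B3LYP-D3(BJ)/def2-SVP in the gas phase and the energies are given in electronic energy, unless something else is named; a barrier is counted from the minimum at the reactant end of the path. Where do the two ends of the path lie relative to each other? The calculation gives a reaction energy in electronic energy between the minima at the two ends of the path at PBE0-D3(BJ)/def2-SVP//B3LYP-D3(BJ)/def2-SVP in the gas phase that comes to 26.2 kcal/mol. And how high is the climb between them? Computed, the step has a barrier of 33.9 kcal/mol in electronic energy above the minimum at the reactant end of the path at PBE0-D3(BJ)/def2-SVP//B3LYP-D3(BJ)/def2-SVP in the gas phase. The blind forecast of 31.0 kcal/mol for the barrier in electronic energy above the minimum at the reactant end of the path at PBE0-D3(BJ)/def2-SVP//B3LYP-D3(BJ)/def2-SVP in the gas phase came out 2.9 kcal/mol too low.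

What does the saddle point look like? The optimised structure has a single imaginary frequency of 272i cm-1. Of the stretching of the two breaking bonds in the imaginary mode, C5-C3 makes up 64%.

How long are the breaking bonds there? The carbon-oxygen bond comes with O9-C5 at 1.39 Å at the reactant end of the path and O9-C5 at 2.06 Å at the transition state. The forecast of 1.85 Å for O9-C5 came out 0.21 Å too short. The carbon-carbon bond comes with C5-C3 at 1.56 Å at the reactant end of the path and C5-C3 at 2.08 Å at the transition state. The forecast of 2.05 Å for C5-C3 came out 0.03 Å too short, which counts as a hit. The guess that O9-C5 would be stretched less than C5-C3 does not hold: O9-C5 has lengthened more.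

Now the electronic side. Charges are IAO charges and bond orders are Wiberg bond orders in the IAO basis, at B3LYP-D3(BJ)/def2-SVP. What is going on in the rest of the ring? The optimised structure has a bond order of 1.55 for O9-C4 at the transition state, a bond order of 1.44 for C3-C8 and a bond order of 1.20 for C8-C4. The bonds to the oxygens outside the ring carry a bond order of 1.95 for C3-O2 and a bond order of 2.38 for C5-O10. The leaving carbon is C5 with a charge of 0.47 e at the reactant end of the path, then C5 with a charge of 0.27 e at the transition state. Its ring neighbour is C3 with a charge of 0.29 e at the reactant end of the path, then C3 with a charge of 0.42 e at the transition state.

Last question for these notes: how far have the breaking bonds come? Along the path the bonds change in one stage. The saddle point has a bond order of 0.26 for O9-C5 at the transition state and a bond order of 0.36 for C5-C3. O9-C5 stands at 75% of its change in bond order, and C5-C3 stands at 59% of its change in bond order. On average the two breaking bonds stand at 67% of their change in bond order. The blind forecast that the transition state would be central does not hold: the saddle point is late. With the geometries unchanged, a better level, ωB97M-V/def2-TZVP, gives this step a barrier of 27.3 kcal/mol and a reaction energy of +11.4 kcal/mol.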